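`CC(C)(C)S[C@@:6]1([F:9])[N-]C=CC=C1[N+](=O)[O-]`

On C6 of the ring in `CC(C)(C)S[C@@:6]1([F:9])[N-]C=CC=C1[N+](=O)[O-]>>CC(C)(C)S[c:6]1ncccc1[N+](=O)[O-].[F-:9]` sit a fluorine, F9, and a tert-butylthio group. C6 is bonded as well to the ring nitrogen, which carries the formal negative charge, and to the ring carbon that bears the nitro group. C6-F9 breaks, F9 leaves as fluoride, and the ring nitrogen ends up uncharged. As drawn, from left to right, this step is an elimination step of a nucleophilic aromatic substitution (the halide leaves the sigma complex).

How high is the saddle point of this bond breaking, and what does "the barrier" mean when one saddle point can be quoted as several numbers? Which kind of energy, which level and which medium stand behind a given value?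

A reference has to be fixed. Unless something else is named, an energy here is an electronic energy at ωB97M-V/def2-TZVP on geometries from B3LYP-D3(BJ)/ma-def2-SVP (with p functions on hydrogen) in a conductor-like polarizable continuum model of dimethyl sulfoxide and a barrier is counted from the reactant at its lowest located minimum; the geometries were optimised in that medium too. On that footing the calculation places the saddle point at a barrier that comes to 3.2 kcal/mol in electronic energy above the reactant at its lowest located minimum at ωB97M-V/def2-TZVP//B3LYP-D3(BJ)/ma-def2-SVP (with p functions on hydrogen) in a conductor-like polarizable continuum model of dimethyl sulfoxide.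

What becomes of that number once the vibrations of the molecule enter? Zero-point energy brings a barrier that comes to 2.4 kcal/mol in electronic energy with zero-point energy above the reactant at its lowest located minimum at ωB97M-V/def2-TZVP//B3LYP-D3(BJ)/ma-def2-SVP (with p functions on hydrogen) in a conductor-like polarizable continuum model of dimethyl sulfoxide. Enthalpy brings a barrier that comes to 2.3 kcal/mol in enthalpy above the reactant at its lowest located minimum at ωB97M-V/def2-TZVP//B3LYP-D3(BJ)/ma-def2-SVP (with p functions on hydrogen) in a conductor-like polarizable continuum model of dimethyl sulfoxide.

And the free energy? The free energy of activation is the difference in Gibbs energy between the saddle point and the reactant. The harmonic treatment yields a barrier that comes to 2.8 kcal/mol in free energy (harmonic, 1 atm) above the reactant at its lowest located minimum at ωB97M-V/def2-TZVP//B3LYP-D3(BJ)/ma-def2-SVP (with p functions on hydrogen) in a conductor-like polarizable continuum model of dimethyl sulfoxide. Moving to the other standard state yields a barrier that comes to 2.8 kcal/mol in free energy (harmonic, 1 M) above the reactant at its lowest located minimum at ωB97M-V/def2-TZVP//B3LYP-D3(BJ)/ma-def2-SVP (with p functions on hydrogen) in a conductor-like polarizable continuum model of dimethyl sulfoxide. Handling the low modes after Grimme gives a barrier that comes to 2.5 kcal/mol in free energy (low modes after Grimme, 1 atm) above the reactant at its lowest located minimum at ωB97M-V/def2-TZVP//B3LYP-D3(BJ)/ma-def2-SVP (with p functions on hydrogen) in a conductor-like polarizable continuum model of dimethyl sulfoxide. With that treatment and the other standard state, the calculation has a barrier that comes to 2.5 kcal/mol in free energy (low modes after Grimme, 1 M) above the reactant at its lowest located minimum at ωB97M-V/def2-TZVP//B3LYP-D3(BJ)/ma-def2-SVP (with p functions on hydrogen) in a conductor-like polarizable continuum model of dimethyl sulfoxide.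

What happens if the geometries stay and the level of theory is varied? One set of structures, the saddle point and the minima on both sides as optimised at B3LYP-D3(BJ)/ma-def2-SVP (with p functions on hydrogen), gives a barrier in electronic energy above the reactant at its lowest located minimum in a conductor-like polarizable continuum model of dimethyl sulfoxide of 1.6 kcal/mol at B3LYP-D3(BJ)/ma-def2-SVP (with p functions on hydrogen), 1.7 kcal/mol at B3LYP-D3(BJ)/def2-TZVP, 3.4 kcal/mol at PBE0-D3(BJ)/def2-TZVP, 3.5 kcal/mol at ωB97X-D/def2-TZVP and 3.2 kcal/mol at ωB97M-V/def2-TZVP.

What does the surrounding continuum do to the barrier? Going from the gas phase to a conductor-like polarizable continuum model of dimethyl sulfoxide at B3LYP-D3(BJ)/ma-def2-SVP (with p functions on hydrogen), both on the geometries optimised in a conductor-like polarizable continuum model of dimethyl sulfoxide, in electronic energy, moves the barrier, counted from the reactant at its lowest located minimum, by 1.0 kcal/mol: the two values count as about the same. For a second medium, going from the gas phase to a conductor-like polarizable continuum model of dichloromethane at B3LYP-D3(BJ)/ma-def2-SVP (with p functions on hydrogen), both on the geometries optimised in a conductor-like polarizable continuum model of dimethyl sulfoxide, in electronic energy, moves the barrier, counted from the reactant at its lowest located minimum, by 0.9 kcal/mol: the two values count as about the same. For a third, going from the gas phase to a conductor-like polarizable continuum model of water at B3LYP-D3(BJ)/ma-def2-SVP (with p functions on hydrogen), both on the geometries optimised in a conductor-like polarizable continuum model of dimethyl sulfoxide, in electronic energy, moves the barrier, counted from the reactant at its lowest located minimum, by 1.0 kcal/mol: the two values count as about the same.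

Where does the step lead?

The path shows a reaction energy that comes to -15.1 kcal/mol in electronic energy between the minima at the two ends of the path at B3LYP-D3(BJ)/ma-def2-SVP (with p functions on hydrogen) in a conductor-like polarizable continuum model of dimethyl sulfoxide.

The step has a reaction energy that comes to -6.8 kcal/mol in electronic energy between the minima at the two ends of the path at ωB97M-V/def2-TZVP//B3LYP-D3(BJ)/ma-def2-SVP (with p functions on hydrogen) in a conductor-like polarizable continuum model of dimethyl sulfoxide.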